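A first look at the two structures: `CCC/[C:1](C)=[S+:4]/[O-:9].C[C:6]#[C:7]C(F)F>>CCC[C@@:1]1(C)[S:4][O:9][C:6](C)=[C:7]1C(F)F`. The forecaster pictured both new bonds closing in a single transition state.

As drawn, from left to right, this step is a 1,3-dipolar cycloaddition of a sulfine (a thiocarbonyl oxide) to an alkyne.

Partner A is `CCC/[C:1](C)=[S+:4]/[O-:9]`, which bears C1, S4 and O9, and partner B is `C[C:6]#[C:7]C(F)F`, which bears C6 and C7.

What can be read off the drawing? C1 carries a propyl and a methyl group and is doubly bonded to S4, and S4 carries O9. The drawing puts a positive charge on S4 and a negative charge on O9. Of the two alkyne carbons, C6 bears a methyl group and C7 bears the difluoromethyl group. C1-C7 and O9-C6 are the new bonds, so a five-membered ring of C1, S4, O9, C6 and C7 closes in the product. C1-S4 drops to a single bond and C7-C6 drops to a double bond.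

What lengths should the two new bonds have at the saddle point? The forecaster judged that the propyl and methyl groups on C1 would restrain the approach to C7. The difluoromethyl group was expected to pull density away from C7 and make it the more electrophilic end of the alkyne, which was probably a mistake, since such a group usually makes the far carbon, here C6, the more electrophilic one. Small, nucleophilic O9 should reach for C6. The forecaster expected O9-C6 to come out a little shorter than C1-C7, and it expected both to stand distant from their final lengths.

How high should the climb be? The forecaster reasoned that the alkyne would have to bend considerably from its linear shape. It also judged that a sulfine would be a moderately reactive dipole, and that the electron-poor alkyne and the complex as reference point would keep the climb within bounds.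

What should the saddle point look like? The forecaster argued that forming two sigma bonds and a ring should release a great deal of energy. It concluded that the transition state would be central.

Now the lengths. The optimised saddle point has C1-C7 measuring 2.30 Å at the transition state; the forecast of 2.30 Å for C1-C7 is exactly the calculated value and counts as a hit.

At the other end of the alkyne, the same structure has O9-C6 measuring 2.11 Å; the forecast of 2.05 Å for O9-C6 is 0.06 Å shorter than the calculated value and counts as a hit.

The finished ring has C1-C7 measuring 1.53 Å at the product end of the path and O9-C6 measuring 1.36 Å.

What happens to the charges on the way up? The charges are IAO charges and the bond orders are of Wiberg's kind, in the IAO basis, at B3LYP-D3(BJ)/def2-SVP. In the computed structures, the two partners carry a net charge of 0.02 e on partner A at the transition state and a net charge of -0.02 e on partner B at the transition state. Oxygen O9 starts with -0.81 e on O9 at the reactant end of the path and stands at -0.71 e on O9 at the transition state. Carbon C1 starts with -0.18 e on C1 at the reactant end of the path and stands at -0.08 e on C1 at the transition state.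

How far have the bonds come? The bond order of C1-C7 at the transition state, 0.30, and that of O9-C6, 0.31, are about the same. The three bonds of the old framework show C1-S4 with a bond order of 1.32 at the transition state, C7-C6 with a bond order of 2.38 and S4-O9 with a bond order of 1.13. C1-C7 has made 31% of its change in bond order, and O9-C6 has made 28% of its change in bond order. On average the two forming bonds stand at 30% of their change in bond order.

The blind forecast that the transition state would be central does not hold: this is an early transition state.

Which orbital pair across the two partners lies closer? Unless something else is named, an energy here is an electronic energy at B3LYP-D3(BJ)/def2-TZVP on geometries from B3LYP-D3(BJ)/def2-SVP in the gas phase, and a barrier is counted from the complex of the two partners. Partner A has the HOMO of partner A at -6.3 eV at B3LYP-D3(BJ)/def2-SVP and the LUMO of partner A at -1.7 eV at B3LYP-D3(BJ)/def2-SVP. Partner B has the HOMO of partner B at -7.8 eV at B3LYP-D3(BJ)/def2-SVP and the LUMO of partner B at 0.2 eV at B3LYP-D3(BJ)/def2-SVP. The gap from the HOMO of partner B to the LUMO of partner A at B3LYP-D3(BJ)/def2-SVP, 6.1 eV, is smaller than the gap from the HOMO of partner A to the LUMO of partner B at B3LYP-D3(BJ)/def2-SVP, 6.6 eV.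

What remains is the energy of the step. From one end of the path to the other, the calculation arrives at a reaction energy of -35.1 kcal/mol in electronic energy between the minima at the two ends of the path at B3LYP-D3(BJ)/def2-TZVP//B3LYP-D3(BJ)/def2-SVP in the gas phase.

For the climb to the saddle point, it arrives at a 27.0 kcal/mol barrier in electronic energy above the complex of the two partners at B3LYP-D3(BJ)/def2-TZVP//B3LYP-D3(BJ)/def2-SVP in the gas phase.

The blind forecast of 19.5 kcal/mol for the barrier in electronic energy above the complex of the two partners at B3LYP-D3(BJ)/def2-TZVP//B3LYP-D3(BJ)/def2-SVP in the gas phase lies 7.5 kcal/mol under the calculated value.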